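Bonds to make and break in `N#CC[CH:1]=[CH2:4].N#Cc1cccc([C:9](=[O:2])[O:10][OH:3])c1>>N#CC[C@H:1]1[CH2:4][O:3]1.N#Cc1cccc([C:9]([OH:2])=[O:10])c1`: C4-O3, C1-O3 and H3-O2 form, O3-H3 and O3-O10 break. So O3 ends up bridging C1 and C4 in a three-membered ring, and H3 ends up on O2. On the acid side, C9-O2 drops to a single bond and O10-C9 rises to a double bond. On the other side, C4-C1 drops to a single bond. Neither cyano group is touched: one stays on the chain, the other stays on the aromatic ring, meta to the carbon C9.

The step drawn here, read from left to right, is an epoxidation of an alkene by a peracid (the Prilezhaev reaction).

The saddle point and the minima on both sides were optimised at B3LYP-D3(BJ)/def2-SVP, and each other level in these notes is a single point on those geometries. What does each of those levels do to the barrier of this step, and by how much? Once the shifts are down, what are the barriers themselves? And what does each level give for the reaction energy?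

Convention for these notes: here the level is B3LYP-D3(BJ)/def2-SVP in the gas phase, energies are told in electronic energy and a barrier is measured from the separated molecules, save where something else is named.

Shifts come first, taken one functional after another, and within a functional one basis set after the other. The first level on my list carries the basis set of the geometry's own level. Going from B3LYP-D3(BJ)/def2-SVP to B3LYP/def2-SVP//B3LYP-D3(BJ)/def2-SVP, in electronic energy in the gas phase, raises the barrier, counted from the separated molecules, by 3.8 kcal/mol. The second level changes both functional and basis set. Going from B3LYP-D3(BJ)/def2-SVP to M06-2X/6-31G(d)//B3LYP-D3(BJ)/def2-SVP, in electronic energy in the gas phase, raises the barrier, counted from the separated molecules, by 12.5 kcal/mol. The third and fourth levels share a functional and differ in basis set. Taking the third, going from B3LYP-D3(BJ)/def2-SVP to ωB97X-D/def2-SVP//B3LYP-D3(BJ)/def2-SVP, in electronic energy in the gas phase, raises the barrier, counted from the separated molecules, by 9.7 kcal/mol. And for the fourth, going from B3LYP-D3(BJ)/def2-SVP to ωB97X-D/def2-TZVP//B3LYP-D3(BJ)/def2-SVP, in electronic energy in the gas phase, raises the barrier, counted from the separated molecules, by 10.9 kcal/mol.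

Those were differences. Now the barriers themselves, level by level in the same order. The starting value for all four shifts is a 14.0 kcal/mol barrier in electronic energy above the separated molecules at B3LYP-D3(BJ)/def2-SVP in the gas phase. The first single-point level gives a 17.8 kcal/mol barrier in electronic energy above the separated molecules at B3LYP/def2-SVP//B3LYP-D3(BJ)/def2-SVP in the gas phase. The second has a 26.5 kcal/mol barrier in electronic energy above the separated molecules at M06-2X/6-31G(d)//B3LYP-D3(BJ)/def2-SVP in the gas phase. The third shows a 23.7 kcal/mol barrier in electronic energy above the separated molecules at ωB97X-D/def2-SVP//B3LYP-D3(BJ)/def2-SVP in the gas phase. The fourth brings a 24.9 kcal/mol barrier in electronic energy above the separated molecules at ωB97X-D/def2-TZVP//B3LYP-D3(BJ)/def2-SVP in the gas phase.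

The reaction energy gets its own note, again in the same order of levels. The geometry's own level has a reaction energy that comes to -49.2 kcal/mol in electronic energy between the separate, relaxed molecules of the two sides at B3LYP-D3(BJ)/def2-SVP in the gas phase. The first single-point level gives a reaction energy that comes to -49.7 kcal/mol in electronic energy between the separate, relaxed molecules of the two sides at B3LYP/def2-SVP//B3LYP-D3(BJ)/def2-SVP in the gas phase. The second has a reaction energy that comes to -54.9 kcal/mol in electronic energy between the separate, relaxed molecules of the two sides at M06-2X/6-31G(d)//B3LYP-D3(BJ)/def2-SVP in the gas phase. The third shows a reaction energy that comes to -54.9 kcal/mol in electronic energy between the separate, relaxed molecules of the two sides at ωB97X-D/def2-SVP//B3LYP-D3(BJ)/def2-SVP in the gas phase. The fourth brings a reaction energy that comes to -52.0 kcal/mol in electronic energy between the separate, relaxed molecules of the two sides at ωB97X-D/def2-TZVP//B3LYP-D3(BJ)/def2-SVP in the gas phase.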